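`C[C:9](=[O:2])[CH:3]=[C:4]=[O:7].FC(F)(F)[C:1]#[CH:8]>>C[c:9]1[o:2][c:1](C(F)(F)F)[cH:8][c:4](=[O:7])[cH:3]1`

`C[C:9](=[O:2])[CH:3]=[C:4]=[O:7].CS[C:1]#[CH:8]>>CS[c:1]1[o:2][c:9](C)[cH:3][c:4](=[O:7])[cH:8]1`

Read from left to right, both reactions drawn here are of one class: each is a [4+2] cycloaddition of an alpha-oxoketene with an alkyne to a 4H-pyran-4-one.

The trifluoromethyl member and the methylthio member start from the same alpha-oxoketene, and the same atoms react in each. In this molecule a methyl group and the carbonyl oxygen O2 stand on C9, C9 is joined to the CH carbon C3, and C3 is double-bonded to the ketene carbon C4, which carries O7. The partner is a terminal alkyne with the triple bond C1-C8, and C8 carries a hydrogen. O2-C1 forms and C4-C8 forms, and no bond breaks as drawn. C9-C3 rises to a double bond, O2-C9 drops to a single bond, and C3-C4 drops to a single bond. C1-C8 is a double bond in the product. The one group that is changed stands on C1, an atom of the new bond O2-C1: a trifluoromethyl group, bonded through carbon, in the trifluoromethyl member, and a methylthio group, bonded through sulfur, in the methylthio member. Each product holds a six-membered ring with one oxygen. Its ring oxygen O2 is bonded to C9, which keeps the methyl group, and to C1, which keeps the changed group; C4 carries O7 as a carbonyl group.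

Electronic energy and the gas phase hold for every barrier here; one set of geometries, from B3LYP-D3(BJ)/def2-SVP, serves both levels; a gap is called only where it is larger than 1.0 kcal/mol; a barrier means, for both members, the height above the separated molecules. The trifluoromethyl member's barrier stands at 20.3 kcal/mol and the methylthio member's at 11.3 kcal/mol at B3LYP/def2-SVP, a gap of 9.0 kcal/mol with the methylthio member as the lower. At B3LYP-D3(BJ)/def2-SVP the calculation gives 14.7 kcal/mol for the trifluoromethyl member and 5.4 kcal/mol for the methylthio member, a gap of 9.3 kcal/mol with the methylthio member as the lower. The trifluoromethyl member's barrier moves by -5.6 kcal/mol from B3LYP/def2-SVP to B3LYP-D3(BJ)/def2-SVP, the methylthio member's by -5.9 kcal/mol; with its sign, as the methylthio member's barrier less the trifluoromethyl member's, the gap reads -9.0 kcal/mol and then -9.3 kcal/mol: a move of 0.3 kcal/mol. Taking the counted pairs of the class together, 299 pairs of 216 reactions, barriers move by 5.7 kcal/mol in the median, gaps by 0.3 kcal/mol, each taken without its sign; in eight of ten pairs the gap moves by 0.6 kcal/mol at most; counted over the 177 pairs whose gap is called at B3LYP/def2-SVP: the same order at B3LYP-D3(BJ)/def2-SVP in 172, the other order in none, too close to call in 5; the count holds this pair too. If a further pair of this class is in question, the gap at B3LYP/def2-SVP stands for the gap at B3LYP-D3(BJ)/def2-SVP, give or take 0.6 kcal/mol in eight cases of ten; against a gap's 0.3 kcal/mol, a barrier's own median move is 5.7 kcal/mol: twice as much or more; these numbers leave aside how near either level comes to the truth. Here the gap moves by 0.3 kcal/mol and so lies within the 0.6 kcal/mol that eight of ten keep; the order of the two holds, with the methylthio member the lower at B3LYP/def2-SVP as at B3LYP-D3(BJ)/def2-SVP.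

How often such an estimate holds was counted on some computed cases of the class; for further cases it may hold less often.

On the same geometries the more reliable ωB97M-V/def2-TZVP gives barriers of 22.7 kcal/mol for the trifluoromethyl member and 13.7 kcal/mol for the methylthio member.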